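`C[C:1]#[N+:2][CH2-:3].C[C:6](C)=[N:4]CC#N>>C[C:1]1=[N:2][CH2:3][N:4](CC#N)[C:6]1(C)C`

`C[C:1]#[N+:2][CH2-:3].C[C:6](C)=[N:4]C(F)(F)F>>C[C:1]1=[N:2][CH2:3][N:4](C(F)(F)F)[C:6]1(C)C`

The two reactions shown share their class: either one, taken from left to right as drawn, is a 1,3-dipolar cycloaddition of a nitrile ylide to an imine.

One group is changed from one drawing to the other: the cyanomethyl member has a cyanomethyl group on N4, the trifluoromethyl member a trifluoromethyl group. In the cyanomethyl member a methylene carbon is the atom attached to N4, and the cyano group hangs on that methylene; in the trifluoromethyl member N4 carries the carbon with the three fluorines. On the left-hand side of each reaction stand two separate molecules: the nitrile ylide, identical in both members, with a methyl group on C1, a positive charge on N2 and a negative charge on the methylene end C3; and the imine, with C6 double-bonded to N4 and two methyl groups on C6. The right-hand side of each reaction is a single molecule with a five-membered ring. It has two bonds that the left-hand side has not: C1-C6 forms and C3-N4 forms. The C6-N4 double bond drops to a single bond, C1 and N2 are triple-bonded on the left and double-bonded on the right, and the two formal charges are gone. The changed group stands on N4 on both sides, directly on an atom whose bonds change.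

Lower means more negative or less positive, and a lower member is named only where the two differ by more than 1.0 kcal/mol; the four numbers rest on the structures optimised at B3LYP-D3(BJ)/def2-SVP; the four reaction energies are electronic energies, computed for the gas phase; one definition serves both members: right-hand side less left-hand side, taken between the separate, relaxed molecules of the two sides.

Taken at B3LYP-D3(BJ)/def2-SVP, the reaction energy is -62.6 kcal/mol in the cyanomethyl member's case and -65.0 kcal/mol in the trifluoromethyl member's: the trifluoromethyl member is lower in reaction energy by 2.4 kcal/mol.

The cyanomethyl member's reaction energy at B3LYP-D3(BJ)/def2-TZVP amounts to -55.7 kcal/mol, the trifluoromethyl member's to -57.7 kcal/mol: a difference of 2.0 kcal/mol, and the trifluoromethyl member lies lower.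

Run the trifluoromethyl member's reaction forwards and the cyanomethyl member's backwards, on paper: the energy of that exchange is the trifluoromethyl member's reaction energy less the cyanomethyl member's.

As the level changes, the cyanomethyl member's reaction energy shifts by +6.9 kcal/mol, the trifluoromethyl member's by +7.3 kcal/mol; the difference reads -2.4 kcal/mol at B3LYP-D3(BJ)/def2-SVP and -2.0 kcal/mol at B3LYP-D3(BJ)/def2-TZVP and so changes by 0.4 kcal/mol.

For 41 counted pairs from 41 reactions of the class, the median shift of a reaction energy is 5.9 kcal/mol in size, the median change of a difference 0.5 kcal/mol; eight in ten differences change by 0.6 kcal/mol or less; a lower member can be named at B3LYP-D3(BJ)/def2-SVP in 35 pairs: at B3LYP-D3(BJ)/def2-TZVP the same member is lower in 31, the other in none, and the call is too close in 4; this pair is one of the pairs counted for the class.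

On a further pair from this class, estimate the difference at B3LYP-D3(BJ)/def2-TZVP by the one at B3LYP-D3(BJ)/def2-SVP; eight times out of ten the two lie within 0.6 kcal/mol; the ranking is kept in 31 of 35 ranked pairs; one reaction energy alone shifts by 5.9 kcal/mol in the median, at least double the 0.5 kcal/mol of a difference; agreement between the two settings is counted; the accuracy of either level is a separate matter.

Held against that rule, this pair's difference changes by 0.4 kcal/mol, within the rule's 0.6 kcal/mol; the trifluoromethyl member stays the lower member, at B3LYP-D3(BJ)/def2-SVP and at B3LYP-D3(BJ)/def2-TZVP.

How often such an estimate holds was counted on some computed cases of the class; for further cases it may hold less often.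

On the same geometries the more reliable ωB97M-V/def2-TZVP gives reaction energies of -67.2 kcal/mol for the cyanomethyl member and -69.4 kcal/mol for the trifluoromethyl member.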